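The forecaster's first thought on seeing `C[CH:8]=[N+:5]=[N-:3].COc1ccc(C[C:6]#[CH:4])cc1>>COc1ccc(C[C:6]2=[CH:4][N:3]=[N:5][C@@H:8]2C)cc1` was of two ends, C8 and N3, that would add across one triple bond.

The step drawn here, read from left to right, is a 1,3-dipolar cycloaddition of a diazo compound to an alkyne. Partner A is `C[CH:8]=[N+:5]=[N-:3]`, which bears N3, N5 and C8, and partner B is `[CH:4]#[C:6]Cc1ccc(OC)cc1`, which bears C4 and C6.

I read the drawing for myself before I go on. C8 carries a methyl group and one hydrogen. N5 stands between C8 and N3. N5 has the formal positive charge and N3 the formal negative charge. The alkyne is terminal, with its hydrogen on C4. C6 carries a methylene group, and that leads to a benzene ring with a methoxy group para to it. Two bonds form: C8-C6 and N3-C4. C8-N5 drops to a single bond, and C6-C4 drops from a triple to a double bond. A ring of five atoms closes, in the order C8, C6, C4, N3, N5. The product drawing keeps the methyl group on C8 and the methylene group on C6. I am settled on that reading.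

Now the forecaster's reasoning. The forecaster reasoned that the alkyne would be a poor electrophile, with only a benzyl group on C6. That should keep the barrier up. The forecaster reasoned that the methyl group would make C8 the more nucleophilic end. It expected C8-C6 to be the shorter of the two forming bonds at the transition state. It expected N3-C4 to be the longer one. The forecaster argued that forming two new bonds would release a great deal of energy. It concluded that the transition state should be early.

I leave the forecast here and go to the optimised structures. The path runs in one stage, and the saddle point has a single imaginary frequency of 466i cm-1.

I take the carbon-carbon contact now. The optimised structure has C8-C6 measuring 2.27 Å at the transition state. The forecast of 2.25 Å for C8-C6 is 0.02 Å shorter than the calculated value and counts as a hit.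

On to the nitrogen side of the ring. The same structure has N3-C4 measuring 2.32 Å. The forecast of 2.35 Å for N3-C4 is 0.03 Å longer than the calculated value and counts as a hit.

I want a scale for those distances, so I look at the closed ring. It has C8-C6 measuring 1.50 Å at the product end of the path and N3-C4 measuring 1.43 Å.

Next I look at the motion at the saddle point. C8-C6 makes up 63% of the stretching of the two forming bonds in the imaginary mode, and N3-C4 makes up 37% of the stretching of the two forming bonds in the imaginary mode.

I need one yardstick now: by bond order is meant the Wiberg bond order in the IAO basis, at B3LYP-D3(BJ)/def2-SVP. What do the two forming bonds look like on that scale? The bond order of C8-C6 at the transition state, 0.29, and that of N3-C4, 0.26, are about the same. The three remaining bonds of the ring stand at a bond order of 1.31 for C8-N5 at the transition state, a bond order of 2.57 for C6-C4 and a bond order of 2.28 for N5-N3.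

How far have the forming bonds come? C8-C6 has covered 29% of the way to its product bond order, and N3-C4 has covered 24% of the way to its product bond order. The two forming bonds have made 26% of their change in bond order on average. The blind forecast that the transition state would be early holds: the transition state is early.

Then the frontier orbitals, one partner at a time. Partner A has the HOMO of partner A at -5.7 eV at B3LYP-D3(BJ)/def2-SVP and the LUMO of partner A at -1.2 eV at B3LYP-D3(BJ)/def2-SVP. Partner B has the HOMO of partner B at -6.0 eV at B3LYP-D3(BJ)/def2-SVP and the LUMO of partner B at -0.3 eV at B3LYP-D3(BJ)/def2-SVP. Which pairing stands closer? The gap from the HOMO of partner A to the LUMO of partner B at B3LYP-D3(BJ)/def2-SVP, 5.4 eV, is larger than the gap from the HOMO of partner B to the LUMO of partner A at B3LYP-D3(BJ)/def2-SVP, 4.8 eV.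

Energy is my last question. What follows is electronic energy at ωB97M-V/def2-TZVP on geometries from B3LYP-D3(BJ)/def2-SVP in the gas phase, with each barrier counted from the complex of the two partners, wherever nothing else is named.

I begin with the step as a whole. The path carries a -54.6 kcal/mol reaction energy between the minima at the two ends of the path, in electronic energy at ωB97M-V/def2-TZVP//B3LYP-D3(BJ)/def2-SVP in the gas phase.

What does it cost to bring each partner into its shape at the saddle point? The electronic distortion energy of partner B at B3LYP-D3(BJ)/def2-SVP in the gas phase, 10.3 kcal/mol, is smaller than that of partner A, 16.2 kcal/mol. Against that cost stands an electronic interaction energy of -16.3 kcal/mol between the two distorted partners at the transition state at B3LYP-D3(BJ)/def2-SVP in the gas phase.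

Now the climb itself, which I have kept for the end. One set of structures, the saddle point and the minima on both sides as optimised at B3LYP-D3(BJ)/def2-SVP, gives a barrier in electronic energy above the complex of the two partners in the gas phase of 16.9 kcal/mol at B3LYP-D3(BJ)/def2-SVP, 16.2 kcal/mol at B3LYP/6-31G(d), 18.0 kcal/mol at B3LYP-D3(BJ)/def2-TZVP, 19.5 kcal/mol at M06-2X/6-311+G(d,p) and 18.9 kcal/mol at ωB97M-V/def2-TZVP. The blind forecast of 19.5 kcal/mol for the barrier in electronic energy above the complex of the two partners at ωB97M-V/def2-TZVP//B3LYP-D3(BJ)/def2-SVP in the gas phase lies 0.6 kcal/mol over the calculated value and counts as a hit.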